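Which bonds have to be made and broken in this step, and what margin do I keep on a further step of its class?

The step as drawn is `CC(=O)[C:7](/[CH:1]=[N:3]/C)=[N+:5]=[N-:8]>>CC(=O)[c:7]1[cH:1][n:3](C)[n:8][n:5]1`.

The step drawn here, read from left to right, is a ring closure of an alpha-diazoimine to a 1,2,3-triazole.

N3-N8 is the one bond to be made, and no bond has to be broken outright. On the left stands the open chain `C/[N:3]=[CH:1]/[C:7](=[N+:5]=[N-:8])C(C)=O`. Its C7 carries the acetyl group, the diazo unit, joined through N5 with N8 at its end, and C1, a carbon with one hydrogen that is double-bonded to N3. N3 carries a methyl group. On the right stands `CC(=O)[c:7]1[cH:1][n:3](C)[n:8][n:5]1`, which has a five-membered ring. The new bond joins the end of the diazo unit to the imine nitrogen, and the ring runs C7, C1, N3, N8, N5. In that ring N3-C1 drops to a single bond and C1-C7 gains double-bond character.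

The two levels differ in how the energy is computed, not in the structures: the geometries are those of B3LYP-D3(BJ)/def2-SVP; a reaction energy is the difference between the reactant and the product, each at its lowest located minimum; all energies are electronic energies in the gas phase.

This step's reaction energy is -19.4 kcal/mol at B3LYP-D3(BJ)/def2-SVP and -16.8 kcal/mol at B3LYP-D3(BJ)/def2-TZVP; the shift is +2.6 kcal/mol.

For this class (92 counted steps), the same change of level shifts the reaction energy by +2.3 kcal/mol in the median, by +1.9 kcal/mol to +2.8 kcal/mol in eight of ten; among those counted, this step lies inside that span.

With a further step of this class in hand, the estimate of the reaction energy at B3LYP-D3(BJ)/def2-TZVP is the value at B3LYP-D3(BJ)/def2-SVP plus 2.3 kcal/mol, usually to within 0.5 kcal/mol, as far as that span reaches from the median; it is the shift's spread that the margin measures: how near either level comes to the true value is another matter.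

Worked on this step, -19.4 kcal/mol plus 2.3 kcal/mol makes -17.1 kcal/mol; at B3LYP-D3(BJ)/def2-TZVP the calculation gives -16.8 kcal/mol, a gap of 0.3 kcal/mol, inside the margin.

How often such an estimate holds was counted on some computed cases of the class; for further cases it may hold less often.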